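`CC(C)[N:1]=[N+:4]=[N-:7].C1[CH:3]=[CH:5]1`

The ring in which the bonds change takes in five atoms, N1, N4, N7, C5 and C3, of the reaction `CC(C)[N:1]=[N+:4]=[N-:7].C1[CH:3]=[CH:5]1>>CC(C)[N:1]1[N:4]=[N:7][C@@H:5]2C[C@H:3]12`. The step drawn here, read from left to right, is a 1,3-dipolar cycloaddition of an azide to an alkene. The left side holds two molecules. One is isopropyl azide, a chain of three nitrogen atoms with the isopropyl group on N1, a formal positive charge on N4 and a formal negative charge on N7. The other is cyclopropene, a three-membered carbon ring in which a double bond joins C3 and C5 and one methylene carbon spans them. The right side holds a single fused bicyclic molecule that carries no formal charge: a five-membered ring with three adjacent nitrogen atoms shares the C3-C5 bond with a three-membered carbon ring. Two bonds form, N1-C3 and N7-C5. N1-N4 drops to a single bond, and C3-C5 drops to a single bond as well. Each of C3 and C5 bears one hydrogen, and both are drawn as stereocentres in the product. Both reaction energies are differences between the separate, relaxed molecules of the two sides, product side less reactant side; geometries, harmonic frequencies and energies are all computed at B3LYP-D3(BJ)/def2-SVP in the gas phase; throughout this class two molecules become one; 298.15 K, every species an ideal gas at 1 atm. The electronic reaction energy of this step, -53.5 kcal/mol, becomes -36.0 kcal/mol in free energy: the correction amounts to +17.5 kcal/mol. Two molecules end as one, so free motion has turned into vibration: the entropy term alone comes to +14.0 kcal/mol; zero-point energy and thermal enthalpy make up the other +3.5 kcal/mol of the correction. Across all classes, over 22,021 computed steps in which two molecules become one (none larger than 28 non-hydrogen atoms), the correction has a median of +18.1 kcal/mol, and four in five lie between +16.1 kcal/mol and +19.7 kcal/mol; a step of an unknown class can go by this: add 18.1 kcal/mol to its electronic reaction energy, give or take 2.0 kcal/mol. That count is mostly of cycloadditions, though, and a whole class of any kind can lie outside its margin, often at about 15 kcal/mol. Narrowed to this class (636 counted steps) the median correction is +17.5 kcal/mol and four in five fall between +16.6 kcal/mol and +18.5 kcal/mol; this step's own correction lies inside that range. For a further step of the class: add 17.5 kcal/mol to its electronic reaction energy to obtain the one in free energy; margin 1.0 kcal/mol, as far as that range reaches from the median; the two margins come from how far the corrections scatter; the error of the level itself is in neither. On this step, by the count of molecules alone, -53.5 kcal/mol plus 18.1 kcal/mol gives -35.4 kcal/mol, 0.6 kcal/mol from the computed -36.0 kcal/mol: inside the count's margin of 2.0 kcal/mol. The class's rule on this step: -53.5 kcal/mol plus 17.5 kcal/mol gives -36.0 kcal/mol, which is the computed value to the tenth; of the two the class's rule lands nearer.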